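`[Cl:2][C:3][Cl:7].CCOC(=O)[C:5]#[C:4]C(F)(F)F`

I start with what sits on the reacting atoms. C3 carries two chlorines, Cl2 and Cl7, and no other group. C4 carries the trifluoromethyl group. C5 carries the ester group. C4 and C5 are joined by a triple bond on the left of the drawing. I write the step down: `[Cl:2][C:3][Cl:7].CCOC(=O)[C:5]#[C:4]C(F)(F)F>>CCOC(=O)[C:5]1=[C:4](C(F)(F)F)[C@:3]1([Cl:2])[Cl:7]`. The step drawn here, read from left to right, is an addition of a singlet carbene to an alkyne (a cyclopropene forms). C3-C5 and C3-C4 are the two bonds that form. C5-C4 is drawn triple on the left and double on the right. C3 keeps both chlorines in the drawing. The product holds a three-membered ring. That much I can read without any calculation.

Now I set out what was expected from these structures. The forecaster reasoned that no bond would break, so the path should run through a single transition state in one stage. It reasoned that the two chlorines would stabilise the carbene by back-donation. The forecaster thought the ester and the trifluoromethyl group would drain pi density from the triple bond. Both effects should raise the barrier. The forecaster expected C3 to bond to C5 first because C4 would be the electron-poor end, with C3-C4 closing later. It reasoned that bonding would set in only at close range, so the transition state should lie about midway between complex and ring.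

I fix my terms before I use any number. Energies are given in electronic energy at B3LYP-D3(BJ)/def2-SVP in the gas phase and a barrier is counted from the complex of the two partners, unless something else is named. By bond order is meant the Wiberg bond order in the IAO basis.

I take C3-C5 and C3-C4 as my two bonds to watch. 2% of the way along the stretch of the path in which the bonds change, the electronic energy at B3LYP-D3(BJ)/def2-SVP in the gas phase lies 1.2 kcal/mol above the complex of the two partners; C3-C5 measures 2.88 Å (bond order 0.07), C3-C4 measures 2.57 Å (0.08).

Where does the transition state lie? The transition state lies at 16% of the stretch of the path in which the bonds change. The blind forecast that the transition state would be central does not hold: the two forming bonds have made 14% of their change in bond order at the transition state, on average: by that measure (under 40% early, over 60% late) it is early; where it lies on the way, in per cent of the stretch, is another measure.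

How high is that point? The calculation gives a 3.9 kcal/mol barrier at ωB97M-V/def2-TZVP//B3LYP-D3(BJ)/def2-SVP in the gas phase, in electronic energy, above the complex of the two partners. Beside it stands a 1.6 kcal/mol barrier at B3LYP-D3(BJ)/def2-SVP in the gas phase, in electronic energy, above the complex of the two partners. The blind forecast of 12.0 kcal/mol for the barrier in electronic energy above the complex of the two partners at B3LYP-D3(BJ)/def2-SVP in the gas phase turned out 10.4 kcal/mol too high.

Do C3-C5 and C3-C4 change together or one after the other? The blind forecast that C3-C5 would change before C3-C4 along the path has the numbers leaning against it: near both ends of the stretch they put C3-C4 ahead, though not by enough on every measure for a firm call. C3-C4 and C3-C5 are about equally far along at the transition state.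

On the shape of the path, the blind forecast that the path would run in one stage holds: along the path the bonds change in one stage.

I go on along the path and look again at C3-C5 and C3-C4. 99% of the way along the stretch of the path in which the bonds change, the electronic energy at B3LYP-D3(BJ)/def2-SVP in the gas phase lies 51.5 kcal/mol below the complex of the two partners; C3-C5 measures 1.61 Å (bond order 0.85), C3-C4 measures 1.43 Å (1.02). The path goes on beyond the point at 99% of that stretch: the energy there is still 12.9 kcal/mol above the minimum at the product end of the path. The step carries a reaction energy of -64.4 kcal/mol at B3LYP-D3(BJ)/def2-SVP in the gas phase, in electronic energy, between the minima at the two ends of the path.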